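`COC(=O)C[N:5]=[N+:8]=[N-:1].CC(=O)O[CH:4]=[CH2:7]>>COC(=O)C[N:5]1[N:8]=[N:1][C@H:4](OC(C)=O)[CH2:7]1`

`COC(=O)C[N:5]=[N+:8]=[N-:1].O=C[CH:4]=[CH2:7]>>COC(=O)C[N:5]1[N:8]=[N:1][C@@H:4](C=O)[CH2:7]1`

One class holds both reactions shown: taken from left to right as drawn, either one is a 1,3-dipolar cycloaddition of an azide to an alkene.

Swap one group on the alkene and you have the other reaction: the acetoxy member has an acetoxy group on C4, bound through its single-bonded oxygen, and the formyl member has a formyl group on C4, bound through its carbonyl carbon. On the left-hand side of each reaction stand two separate molecules. One is the same azide in both, a chain N5, N8, N1 with a methyl ester on a methylene group at N5, a formal plus charge on N8 and a formal minus charge on N1. The other is the alkene, with C4 doubly bonded to the methylene end C7. On the right-hand side of each stands one molecule, a five-membered ring of N5, N8, N1, C4 and C7, with no formal charges. The ring has two new bonds, N5-C7 and N1-C4. C7-C4 drops to a single bond, and N5-N8 drops to a single bond. The changed group sits on C4 on both sides: directly on an atom whose bonds change, in the alkene on the left and in the ring on the right, where C4 is bonded to N1 and C7.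

Which member has the lower, that is the more negative, reaction energy is said only for differences above 1.0 kcal/mol; a reaction energy is, for both members, the difference between the separate, relaxed molecules of the two sides, left-hand side subtracted from right-hand side; the reaction energies compared are electronic ones, for the gas phase; the same structures, those optimised at B3LYP-D3(BJ)/def2-SVP, are used at both levels.

For the reaction energy at B3LYP-D3(BJ)/def2-SVP the calculation returns -29.6 kcal/mol for the acetoxy member and -27.8 kcal/mol for the formyl member, so that the acetoxy member lies 1.8 kcal/mol lower.

At ωB97M-V/def2-TZVP the acetoxy member shows a reaction energy of -32.6 kcal/mol, the formyl member one of -29.5 kcal/mol: a difference of 3.1 kcal/mol, and the acetoxy member lies lower.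

The difference, the formyl member's reaction energy less the acetoxy member's, is what a formal exchange would cost or give: the formyl member's reaction forwards together with the acetoxy member's backwards.

Between B3LYP-D3(BJ)/def2-SVP and ωB97M-V/def2-TZVP the shifts in reaction energy are -3.0 kcal/mol for the acetoxy member, -1.7 kcal/mol for the formyl member; that takes the difference from +1.8 kcal/mol to +3.1 kcal/mol: a change of 1.3 kcal/mol.

For 837 counted pairs from 758 reactions of the class, 0.4 kcal/mol is the median size of a difference's change, 2.8 kcal/mol that of a reaction energy's shift; in eight pairs out of ten the change is 1.0 kcal/mol or less; for the 574 pairs that can be ranked at B3LYP-D3(BJ)/def2-SVP, the ranking at ωB97M-V/def2-TZVP is the same in 482, reversed in 3 and too close to call in 89; this pair is one of the pairs counted for the class.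

Given a further pair from this class, no correction is applied: the difference at B3LYP-D3(BJ)/def2-SVP is taken over at ωB97M-V/def2-TZVP, and eight times out of ten that misses by 1.0 kcal/mol or less; the ranking is kept in 482 of 574 ranked pairs; single reaction energies are shifted at least twice as much, 2.8 kcal/mol against 0.4 kcal/mol in the median; the accuracy of either level is not what these counts test.

For this pair the rule is off by 1.3 kcal/mol, a miss outside the 1.0 kcal/mol that covers eight pairs in ten; at B3LYP-D3(BJ)/def2-SVP as at ωB97M-V/def2-TZVP, the lower reaction energy belongs to the acetoxy member.

How often such an estimate holds was counted on some computed cases of the class; for further cases it may hold less often.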